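`C[C@@H:4](c1ccoc1)[C:3](=O)[CH:2]=[N+:6]=[N-:5]`

The carbon C2 carries a hydrogen and a diazo group and is bonded to the carbonyl carbon C3, whose other carbon neighbour, C4, bears a hydrogen, a methyl group and a furan ring, five-membered with one oxygen: `C[C@@H:4](c1ccoc1)[C:3](=O)[CH:2]=[N+:6]=[N-:5]>>C[C@@H:4](c1ccoc1)[CH:2]=[C:3]=O.[N:6]#[N:5]`. The step drawn here, read from left to right, is a Wolff rearrangement. The left side is one molecule, a diazo ketone. Its diazo group is a chain from C2 through N6 to N5, with a formal positive charge on N6 and a formal negative charge on N5. The right side is two molecules. One is a ketene: C3-C2, single on the left, rises to a double bond beside the double bond from C3 to oxygen. The other is dinitrogen: N6-N5, double on the left, rises to a triple bond, and neither nitrogen carries a formal charge. On the product side one bond is new: C4-C2 forms. Two bonds are gone: C4-C3 breaks and C2-N6 breaks. C4 is a stereocentre, drawn with one configuration on both sides, C2 standing in the position that C3 holds on the left. Both reaction energies are taken between the separate, relaxed molecules of the two sides, the reactant side's energy being taken off the product side's; the geometries, the harmonic frequencies and the energies all come from one level, B3LYP-D3(BJ)/def2-SVP in the gas phase; throughout this class one molecule becomes two. This step's reaction energy: -20.4 kcal/mol in electronic energy, -23.2 kcal/mol with zero-point energy; the correction is -2.8 kcal/mol. Splitting one molecule into two turns some vibrations into free motion; each vibration holds zero-point energy even at absolute zero, and the product side carries less of that energy. Taking every class together, over 8,144 computed steps in which one molecule becomes two, none larger than 24 non-hydrogen atoms, the median correction is -3.8 kcal/mol, four in five from -5.0 kcal/mol to -2.4 kcal/mol; for any such step of a class not counted here: take 3.8 kcal/mol off its electronic reaction energy; margin 1.4 kcal/mol. In this class by itself 110 steps are counted: a median correction of -2.9 kcal/mol, with four in five from -3.0 kcal/mol to -2.7 kcal/mol; this step lies inside that range. The reaction energy with zero-point energy of a further step of this class is estimated by its electronic reaction energy less 2.9 kcal/mol, the margin being 0.2 kcal/mol, as far as that range reaches from the median; neither margin says how accurate a reaction energy is at this level: each measures the spread of the correction. For this step the coarser estimate is -24.2 kcal/mol, the computed value -23.2 kcal/mol: 1.0 kcal/mol away, inside the coarser rule's margin of 1.4 kcal/mol. The class's rule on this step: -20.4 kcal/mol less 2.9 kcal/mol gives -23.3 kcal/mol, 0.1 kcal/mol from the computed -23.2 kcal/mol, inside the class's margin of 0.2 kcal/mol; here the class's rule comes nearer. On the same geometries the more reliable ωB97M-V/def2-TZVP gives this step an electronic reaction energy of -32.0 kcal/mol.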